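Student: When people quote "the barrier" of a step, which number do they actually mean?

Tutor: Let us take one step and read it slowly. As drawn, it is `N#CC[C:9]1([C:7](=[O:8])[N-:2][Cl:3])CCC1>>N#CC[C:9]1([N:2]=[C:7]=[O:8])CCC1.[Cl-:3]`. The left side holds a four-membered carbon ring. C9 belongs to that ring, and it carries a methylene group bearing a cyano group, and also the carbonyl carbon C7. C7 holds O8 and N2, and N2 bears the negative charge and Cl3. On the right, N2 is bonded to C9, C7 stands between N2 and O8, and Cl3 is a free anion. Comparing the two sides, C9-N2 forms, C9-C7 breaks and N2-Cl3 breaks. C7-N2 rises to a double bond. As drawn, from left to right, this step is a Hofmann rearrangement of an N-haloamide anion to an isocyanate and a halide ion.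

Now to your question. How high is the saddle point of this step? Does the answer move when the kind of energy changes? And where on the path does the count begin? Before any number, we need a convention. Energies are given in electronic energy at ωB97M-V/def2-TZVP//B3LYP-D3(BJ)/ma-def2-SVP (with p functions on hydrogen) in a conductor-like polarizable continuum model of water and a barrier is counted from the reactant at its lowest located minimum, unless something else is named; the geometries were optimised in that medium too. On that footing, the step has a 24.0 kcal/mol barrier at ωB97M-V/def2-TZVP//B3LYP-D3(BJ)/ma-def2-SVP (with p functions on hydrogen) in a conductor-like polarizable continuum model of water, in electronic energy, above the reactant at its lowest located minimum.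

Now let us go beyond the bare electronic energy, one term at a time. With zero-point energy included, the step shows a 22.2 kcal/mol barrier at ωB97M-V/def2-TZVP//B3LYP-D3(BJ)/ma-def2-SVP (with p functions on hydrogen) in a conductor-like polarizable continuum model of water, in electronic energy with zero-point energy, above the reactant at its lowest located minimum. Enthalpy comes next, and the calculation arrives at a 22.5 kcal/mol barrier at ωB97M-V/def2-TZVP//B3LYP-D3(BJ)/ma-def2-SVP (with p functions on hydrogen) in a conductor-like polarizable continuum model of water, in enthalpy, above the reactant at its lowest located minimum. For free energy, the harmonic treatment yields a 21.5 kcal/mol barrier at ωB97M-V/def2-TZVP//B3LYP-D3(BJ)/ma-def2-SVP (with p functions on hydrogen) in a conductor-like polarizable continuum model of water, in free energy (harmonic, 1 atm), above the reactant at its lowest located minimum. The soft vibrations can be handled another way: the treatment of low modes after Grimme gives each vibration an entropy between that of a harmonic oscillator and that of a free rotor, closer to the rotor the softer the vibration, while zero-point energy and enthalpy stay harmonic. That treatment leads to a 21.7 kcal/mol barrier at ωB97M-V/def2-TZVP//B3LYP-D3(BJ)/ma-def2-SVP (with p functions on hydrogen) in a conductor-like polarizable continuum model of water, in free energy (low modes after Grimme, 1 atm), above the reactant at its lowest located minimum. The standard state is the last thing to vary. With the other standard state, the harmonic treatment yields a 21.5 kcal/mol barrier at ωB97M-V/def2-TZVP//B3LYP-D3(BJ)/ma-def2-SVP (with p functions on hydrogen) in a conductor-like polarizable continuum model of water, in free energy (harmonic, 1 M), above the reactant at its lowest located minimum, and the Grimme treatment yields a 21.7 kcal/mol barrier at ωB97M-V/def2-TZVP//B3LYP-D3(BJ)/ma-def2-SVP (with p functions on hydrogen) in a conductor-like polarizable continuum model of water, in free energy (low modes after Grimme, 1 M), above the reactant at its lowest located minimum.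

What about the starting point? So far, the zero has been the reactant at its lowest located minimum. The path itself begins in a minimum of its own. Taking that one as the zero, the same saddle point has a 23.1 kcal/mol barrier at ωB97M-V/def2-TZVP//B3LYP-D3(BJ)/ma-def2-SVP (with p functions on hydrogen) in a conductor-like polarizable continuum model of water, in electronic energy, above the minimum at the reactant end of the path.

And where does the step lead? The path has a reaction energy of -48.2 kcal/mol at B3LYP-D3(BJ)/ma-def2-SVP (with p functions on hydrogen) in a conductor-like polarizable continuum model of water, in electronic energy, between the minima at the two ends of the path. The step has a reaction energy of -40.3 kcal/mol at ωB97M-V/def2-TZVP//B3LYP-D3(BJ)/ma-def2-SVP (with p functions on hydrogen) in a conductor-like polarizable continuum model of water, in electronic energy, between the minima at the two ends of the path.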